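Question: follow the ring closure of `C/C(N)=C(C)/N=C/O` to `CC1=NC(O)C1(C)N` along its reaction path, and say where the transition state lies and how high the barrier is.

Answer. Begin at the reactant end of the path, with every bond as drawn. With labels the reactant is `C[C:7](/[N:1]=[CH:4]/O)=[C:9](\C)N`. It holds a chain of four reacting atoms: C4, N1, C7 and C9. C4 carries a hydroxyl group and one hydrogen and is drawn with a double bond to N1. N1 is joined by a single bond to C7. C7 carries a methyl group and is drawn with a double bond to C9. C9 carries a methyl group and an amino group. The two ends of this chain, C4 and C9, have no bond to each other.

The product with labels is `C[C:7]1=[N:1][CH:4](O)[C:9]1(C)N`. Here C9-C4 forms as a new single bond, so the chain of four atoms closes to a ring of four atoms. Around that ring the drawn bonds shift. C7-C9 drops to a single bond. C7-N1 rises to a double bond. C4-N1 drops to a single bond. The hydroxyl group stays on C4, and the methyl and amino groups stay on C9, which now has four single bonds. The whole change is `C[C:7](/[N:1]=[CH:4]/O)=[C:9](\C)N>>C[C:7]1=[N:1][CH:4](O)[C:9]1(C)N`, and the reacting atoms at the transition state form a ring of four atoms.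

Three questions are open. Does the path run through one stage or through several? Where on it does the transition state lie? How high is the barrier?

Two conventions come in ahead of any number. On the measure of bonding, bond orders are Wiberg bond orders in the IAO basis. On the energies, what follows is electronic energy at B3LYP-D3(BJ)/def2-SVP in the gas phase wherever nothing else is named, with each barrier counted from the minimum at the reactant end of the path.

On the shape of the path the calculation finds that the path has a single stage. The bond to watch along it is the one between the two chain ends, and the place to look is the top of the energy profile. According to the calculation, at 54% of the stretch of the path in which the bonds change the electronic energy at B3LYP-D3(BJ)/def2-SVP in the gas phase is 46.5 kcal/mol above the minimum at the reactant end of the path, with C9-C4 at 2.12 Å (bond order 0.48). The calculation also finds that the transition state lies at 54% of the stretch of the path in which the bonds change, and judged by how far the bond changes have come, the transition state is central.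

How high, then, is the barrier? For the path itself the calculation gives a barrier of 46.5 kcal/mol in electronic energy above the minimum at the reactant end of the path at B3LYP-D3(BJ)/def2-SVP in the gas phase. A single-point energy on the same geometries gives a barrier of 45.8 kcal/mol in electronic energy above the minimum at the reactant end of the path at ωB97M-V/def2-TZVP//B3LYP-D3(BJ)/def2-SVP in the gas phase.

What remains is the product end of the stretch, where the ring of four atoms is to be inspected once more through the distance between C9 and C4 and through the energy that goes with it. The calculation finds that at 99% of the stretch of the path in which the bonds change the electronic energy at B3LYP-D3(BJ)/def2-SVP in the gas phase is 26.5 kcal/mol above the minimum at the reactant end of the path, with C9-C4 at 1.64 Å (bond order 0.88).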